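`CCC[C:6]1=[CH:10][CH2:7][S:1](=O)(=O)[CH2:2][CH:3]=[C:9]1C`

Two bonds must break, C7-S1 and C2-S1, and no bond has to be made between atoms that were apart. I write the step down: `CCC[C:6]1=[CH:10][CH2:7][S:1](=O)(=O)[CH2:2][CH:3]=[C:9]1C>>CCC/[C:6]([CH:10]=[CH2:7])=[C:9](\C)[CH:3]=[CH2:2].O=[S:1]=O`. The step drawn here, read from left to right, is a cheletropic loss of sulfur dioxide from a 2,7-dihydrothiepine 1,1-dioxide to a hexa-1,3,5-triene whose middle double bond is cis along the chain. In the triene that forms, the chain runs cis through the middle double bond, so the two other groups on that bond, one of them a methyl group, stand cis to each other; whether the bond is labelled E or Z depends only on the priority ranks of its groups.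

I take the reactant atom by atom. It is a seven-membered ring. Going round it I meet S1, C2, C3, C9, C6, C10 and C7. S1 carries two oxygen atoms. S1 is bonded to C2 and to C7. C2 and C7 are methylene groups. C2 is bonded to C3, and C7 is bonded to C10. C3 is double-bonded to C9. C6 is double-bonded to C10. C9 carries a methyl group. C6 carries a propyl chain. C6 and C9 are joined by a single bond, between the two double bonds of the ring.

Now the other side of the arrow. S1 leaves with its two oxygen atoms as `O=S=O`. The carbons C2, C3, C9, C6, C10 and C7 stay in one open chain, and that chain is `[CH2:2]=[CH:3]/[C:9](C)=[C:6](\[CH:10]=[CH2:7])CCC`. I place its double bonds next. C7-C10 rises to a double bond. C6-C9 rises to a double bond. C3-C2 rises to a double bond. C10-C6 drops to a single bond. C9-C3 drops to a single bond.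

That settles the drawing. Now I walk the path from the reactant end, and I fix my terms for it. Unless something else is named, an energy here is an electronic energy at B3LYP-D3(BJ)/def2-SVP in the gas phase, and a barrier is counted from the minimum at the reactant end of the path. By bond order is meant the Wiberg bond order in the IAO basis.

Where does the transition state lie? The transition state comes at 50% of the stretch of the path in which the bonds change.

What do C7-S1 and C2-S1 look like there? At 50% of the stretch of the path in which the bonds change the electronic energy at B3LYP-D3(BJ)/def2-SVP in the gas phase is 22.3 kcal/mol above the minimum at the reactant end of the path, with C7-S1 at 2.49 Å (bond order 0.20), C2-S1 at 2.30 Å (0.31).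

How high is the climb to this point? The calculation has a barrier in electronic energy above the minimum at the reactant end of the path at B3LYP-D3(BJ)/def2-SVP in the gas phase that comes to 22.3 kcal/mol. Beside it stands a barrier in electronic energy above the minimum at the reactant end of the path at ωB97M-V/def2-TZVP//B3LYP-D3(BJ)/def2-SVP in the gas phase that comes to 39.3 kcal/mol.

How far has the change in the two bonds to S1 gone at the transition state? The two breaking bonds have made 67% of their change in bond order at the transition state, on average: by that measure (under 40% early, over 60% late) it is late; where it lies on the way, in per cent of the stretch, is another measure.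

Now the shape of the profile. The path runs in one stage.

Where do C7-S1 and C2-S1 stand at the close of the stretch in which the bonds change? At 100% of the stretch of the path in which the bonds change the electronic energy at B3LYP-D3(BJ)/def2-SVP in the gas phase is 18.1 kcal/mol above the minimum at the reactant end of the path, with C7-S1 at 2.94 Å (bond order 0.03), C2-S1 at 2.75 Å (0.08).

At 100% of that stretch the path is not yet at its end: the energy there lies 2.8 kcal/mol above the minimum at the product end of the path. The step as a whole comes with a reaction energy of 15.3 kcal/mol in electronic energy between the minima at the two ends of the path at B3LYP-D3(BJ)/def2-SVP in the gas phase. On the same geometries the more reliable ωB97M-V/def2-TZVP gives this step a reaction energy of +25.0 kcal/mol.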